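Notes to self on what "the barrier" means for this cycloaddition. Start with the drawings. The diene is `CO[C:6]1=[CH:4]C[CH:1]=[CH:2]1`: a five-membered ring in which C4, C6, C2 and C1 make up the diene unit, with a methoxy group on C6 and one methylene carbon joining C4 and C1. The alkene is `N#C/[CH:5]=[CH:9]/Cl`, with a cyano group on C5 and a chlorine on C9, trans to each other. Two bonds form, C4-C5 and C1-C9. C6-C2 rises to a double bond, while C4-C6, C2-C1 and C5-C9 each drop to a single bond. The reacting atoms form a ring of six atoms at the transition state, and the arrangement is exo. The product is the bicycle `COC1=C[C@H]2C[C@@H]1[C@H](C#N)[C@H]2Cl`.

Before any numbers, the blind forecast. The forecaster reasoned that the ring locks the diene in its reactive cis arrangement, so that no conformational price should be paid. It reasoned that the methoxy group on C6 pushes up the diene's filled orbital, though an inner position should help less than an end position would. The forecaster thought that the cyano group pulls down the empty orbital of the alkene, while the chlorine was expected to contribute only weakly. The barrier should therefore come out below that of an unsubstituted pair, but not dramatically. For the reaction energy the forecaster argued that two pi bonds become two sigma bonds, and it expected the methoxy group to stabilise the new double bond.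

Convention for what comes next: energies are given in electronic energy at ωB97M-V/def2-TZVP//B3LYP-D3(BJ)/def2-SVP in the gas phase, unless something else is named, and a barrier is counted from the separated molecules. With that fixed, the saddle point has a 16.2 kcal/mol barrier in electronic energy above the separated molecules at ωB97M-V/def2-TZVP//B3LYP-D3(BJ)/def2-SVP in the gas phase. The blind forecast of 15.0 kcal/mol for the barrier in electronic energy above the separated molecules at ωB97M-V/def2-TZVP//B3LYP-D3(BJ)/def2-SVP in the gas phase lies 1.2 kcal/mol under the calculated value and counts as a hit. The product side comes in with a -34.3 kcal/mol reaction energy in electronic energy between the separate, relaxed molecules of the two sides at ωB97M-V/def2-TZVP//B3LYP-D3(BJ)/def2-SVP in the gas phase. On that energy, the blind forecast of -31.0 kcal/mol for the reaction energy in electronic energy between the separate, relaxed molecules of the two sides at ωB97M-V/def2-TZVP//B3LYP-D3(BJ)/def2-SVP in the gas phase lies 3.3 kcal/mol over the calculated value.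

Now the kinds of energy, same saddle point throughout. With vibrational zero-point terms included I get an 18.0 kcal/mol barrier in electronic energy with zero-point energy above the separated molecules at ωB97M-V/def2-TZVP//B3LYP-D3(BJ)/def2-SVP in the gas phase. The enthalpy version is a 17.3 kcal/mol barrier in enthalpy above the separated molecules at ωB97M-V/def2-TZVP//B3LYP-D3(BJ)/def2-SVP in the gas phase. The free energy version is a 31.1 kcal/mol barrier in free energy (harmonic, 1 atm) above the separated molecules at ωB97M-V/def2-TZVP//B3LYP-D3(BJ)/def2-SVP in the gas phase. Treating the low modes differently gives a 31.7 kcal/mol barrier in free energy (low modes after Grimme, 1 atm) above the separated molecules at ωB97M-V/def2-TZVP//B3LYP-D3(BJ)/def2-SVP in the gas phase. The standard state of a free energy for dissolved species is a fixed reference concentration of one mole per litre for every species, in place of a reference pressure. Switching the harmonic number to that state yields a 29.2 kcal/mol barrier in free energy (harmonic, 1 M) above the separated molecules at ωB97M-V/def2-TZVP//B3LYP-D3(BJ)/def2-SVP in the gas phase.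

Last, the starting point of the count. The two partners form a complex ahead of the saddle point, and from there the calculation finds a 21.6 kcal/mol barrier in electronic energy above the complex of the two partners at ωB97M-V/def2-TZVP//B3LYP-D3(BJ)/def2-SVP in the gas phase. In free energy the same zero gives a 26.5 kcal/mol barrier in free energy (harmonic, 1 atm) above the complex of the two partners at ωB97M-V/def2-TZVP//B3LYP-D3(BJ)/def2-SVP in the gas phase. At the level of the geometries, counted from the complex of the two partners the barrier in electronic energy at B3LYP-D3(BJ)/def2-SVP in the gas phase is 7.2 kcal/mol higher than counted from the separated molecules. Keep basis-set superposition in mind: with a double-zeta basis, partners that sit close use each other's basis functions, so the complex and the saddle point both come out a few kcal/mol too low relative to the separated molecules.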